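A: The forecaster had the drawn structures, the list of bonds that change, the level and the medium. It had no number from any calculation. The reactant is `N[CH2:3][O:6][CH:9](N)[OH:8]`, and the products are `N[CH:9]=[O:6]` and `N[CH2:3][OH:8]`.

B: What can we read off those drawings ourselves?

A: In the reactant, O6 links C3 and C9, and C9 also bears the hydroxyl oxygen O8. In the products, C3 is bonded to O8, and O6 stays on C9 alone. C3-O8 forms. C3-O6 breaks, and C9-O8 breaks. C9-O6 rises to a double bond. The reacting atoms C3, O6, C9 and O8 make a ring of four atoms at the saddle point. The hydrogen on O8 stays on O8.

B: How did the forecaster argue toward a barrier?

A: The forecaster pictured an internal substitution at C3, with the incoming and the departing oxygen forced onto the same side. It reasoned that both partial carbon-oxygen bonds would be weak at once, and that this should make the step costly. The forecaster argued that the amino group on C3 could support the migrating carbon, so that both bonds could stretch without a steep cost. It thought the amino group on C9 would help the developing carbonyl at the saddle point. The forecaster concluded that these two helps should bring the barrier below what such a ring would otherwise demand.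

B: And the geometry?

A: The forecaster expected C3 to be shared almost evenly between the two oxygens, with the breaking bond expected to be a shade the shorter one. The forecaster judged that the energy released on making the amide carbonyl would leave the saddle point central.

B: What does the saddle point look like in the calculation?

A: The calculation gives 2.48 Å for C3-O8 and 2.39 Å for C3-O6 and 1.61 Å for C9-O8 at the transition state. On the two bonds to C3: C3-O8 at the transition state, 2.48 Å, is longer than C3-O6, 2.39 Å.

B: Lengths alone do not say everything about bonding. What are the bond orders?

A: A word on definitions: charges are IAO charges and bond orders are Wiberg bond orders in the IAO basis, at B3LYP-D3(BJ)/def2-SVP on the data set's geometries. The calculation gives a C3-O8 bond order of 0.16 at the transition state and a C3-O6 bond order of 0.21. Around C9 it gives a C9-O8 bond order of 0.67 and a C9-O6 bond order of 1.29.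

B: How far has each bond come?

A: For the two breaking bonds: C3-O6 stands at 77% of its change in bond order, and C9-O8 stands at 30% of its change in bond order. For the forming one: C3-O8 stands at 16% of its change in bond order. As an average, on average the three forming and breaking bonds stand at 41% of their change in bond order.

B: Which of the two bonds at C3 is further along?

A: At the transition state, C3-O8 is less advanced than C3-O6.

B: Where does the charge sit in the ring?

A: The calculation puts 0.02 e on C3 at the transition state and 0.38 e on C9. The two oxygens carry -0.67 e on O6 and -0.64 e on O8.

B: Now the energies. By what convention?

A: The convention is this: unless something else is named, an energy here is an electronic energy at B3LYP-D3/TZVP in the gas phase, and a barrier is counted from the reactant as the data set optimised it on its own. The energies are the RGD1 data set's own, at B3LYP-D3/TZVP; the set assigned the saddle point to this reaction with a trained classifier and reports no path followed from it at a DFT level; bond orders and charges are ours, at B3LYP-D3(BJ)/def2-SVP on the data set's geometries. The calculation gives a barrier of 48.1 kcal/mol in electronic energy at B3LYP-D3/TZVP in the gas phase (above the reactant as the data set optimised it on its own).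

B: And the balance between the two sides?

A: The calculation gives a reaction energy of -5.3 kcal/mol in electronic energy at B3LYP-D3/TZVP in the gas phase (between the molecules of the two sides, each as the data set optimised it on its own). For the back reaction it gives a 53.4 kcal/mol reverse barrier in electronic energy at B3LYP-D3/TZVP in the gas phase (above the separate products, each as the data set optimised it on its own).

B: Take the guesses one at a time. The barrier?

A: On the height, the blind forecast of 38.0 kcal/mol for the barrier in electronic energy at B3LYP-D3/TZVP in the gas phase (above the reactant as the data set optimised it on its own) came out 10.1 kcal/mol too low.

B: The forming bond?

A: On its length, the blind forecast of 2.06 Å for C3-O8 at the transition state came out 0.42 Å too short.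

B: The breaking bond at C3?

A: There, the forecast of 1.98 Å for C3-O6 came out 0.41 Å too short.

B: And the position of the saddle point?

A: On that item, the blind forecast that the transition state would be central holds: this is a central transition state.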